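`C[Si:8](C)(C)[C:2](c1cccc(C#N)c1)=[O:1]>>C[Si:8](C)(C)[O:1][C:2]c1cccc(C#N)c1`

`C[Si:8](C)(C)[C:2](c1ccc(F)cc1)=[O:1]>>C[Si:8](C)(C)[O:1][C:2]c1ccc(F)cc1`

As drawn, from left to right, either reaction is a 1,2-shift of silicon from carbon to oxygen in an acylsilane.

The single change between the two structures is the substituent on the aromatic ring attached to C2: a cyano group in the 3-cyanophenyl member, a fluorine atom in the 4-fluorophenyl member. The rest of the drawing is shared. Each reactant has a carbonyl group in which C2 is double-bonded to O1, with the ring on one side of C2 and Si8 on the other; Si8 also bears three methyl groups. The bond changes are the same in both reactions: Si8-O1 forms, Si8-C2 breaks, and C2-O1 drops to a single bond. Now the position of the changed group. It stands on no reacting atom and on no atom next to one. The ring carbon bonded directly to C2 carries a hydrogen-free attachment point, and the substituent lies out beyond it: the cyano group is meta, on a ring carbon three bonds from C2, and the fluorine is para, on the ring carbon four bonds from C2. Each product is a carbene: C2 ends up with two bonds, one to the ring and one to O1, and O1 links C2 to Si8, which keeps its three methyl groups. The ring and its substituent are unchanged in both.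

Each structure is the one optimised at B3LYP-D3(BJ)/def2-SVP, whatever the level of its energy; both members' barriers are counted from the reactant at its lowest located minimum; all barriers here are electronic energies in the gas phase; gaps of 1.0 kcal/mol or less are left uncalled. At B3LYP-D3(BJ)/def2-SVP the barrier is 36.2 kcal/mol for the 3-cyanophenyl member and 34.9 kcal/mol for the 4-fluorophenyl member: the 4-fluorophenyl member has the lower barrier, by 1.3 kcal/mol. At B3LYP-D3(BJ)/def2-TZVP, the 3-cyanophenyl member has a barrier of 33.0 kcal/mol and the 4-fluorophenyl member one of 31.5 kcal/mol; the 4-fluorophenyl member's is the lower by 1.5 kcal/mol. Going from B3LYP-D3(BJ)/def2-SVP to B3LYP-D3(BJ)/def2-TZVP, the barrier of the 3-cyanophenyl member moves by -3.2 kcal/mol, that of the 4-fluorophenyl member by -3.4 kcal/mol; the 4-fluorophenyl member's barrier less the 3-cyanophenyl member's makes a gap of -1.3 kcal/mol before the change and of -1.5 kcal/mol after, a move of 0.2 kcal/mol. Among 98 counted pairs that 80 reactions of the class form, the median size of a barrier's move is 3.5 kcal/mol, that of a gap's move 0.2 kcal/mol; 0.5 kcal/mol or less is the move of eight gaps in ten; where the gap is called at B3LYP-D3(BJ)/def2-SVP, in 60 pairs, the order holds at B3LYP-D3(BJ)/def2-TZVP in 57, turns in none and is too close to call in 3; the count takes in this pair too. Turning to a further pair of the class, take the gap at B3LYP-D3(BJ)/def2-SVP as the estimate of the gap at B3LYP-D3(BJ)/def2-TZVP, usually to within 0.5 kcal/mol; a barrier by itself moves by 3.5 kcal/mol in the median, at least twice as far as a gap (0.2 kcal/mol); these numbers are on the change of level alone, not on how true either level is. Here the gap moves by 0.2 kcal/mol, which is within the allowance of 0.5 kcal/mol; the order of the two holds, with the 4-fluorophenyl member the lower at B3LYP-D3(BJ)/def2-SVP as at B3LYP-D3(BJ)/def2-TZVP.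

How often such an estimate holds was counted on some computed cases of the class; for further cases it may hold less often.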